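The reactant end of the path holds two separate molecules, and the step as drawn is `C/[N+:6]([O-:4])=[CH:1]/c1ccccc1Cl.C/[CH:7]=[CH:8]\C=O>>C[N:6]1[O:4][C@H:7](C)[C@H:8](C=O)[C@@H:1]1c1ccccc1Cl`. As drawn, from left to right, this step is a 1,3-dipolar cycloaddition of a nitrone to an alkene. In the first molecule, N6 bears a methyl group and the formal positive charge, and it is doubly bonded to C1 and singly bonded to O4, which bears the formal negative charge. C1 carries one hydrogen and a chlorophenyl ring, and the methyl group on N6 and this ring stand on opposite sides of C1-N6. In the second molecule, the double bond C8-C7 has a formyl group on C8 and a methyl group on C7, both drawn on the same side of that bond.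

Two bonds form: C1-C8 and O4-C7. C1 is joined to C8 and O4 to C7, so a ring of five atoms closes, and the drawn product contains the chain O4, N6, C1, C8, C7 as that ring. C1-N6 drops to a single bond, and C8-C7 drops to a single bond. The drawn product has stereocentres at C1, C7 and C8, and the formyl group stays on C8.

Energies along the way share one convention: unless something else is named, barriers are counted from the complex of the two partners and given in electronic energy, in the gas phase, at B3LYP-D3(BJ)/def2-SVP. For the changing bonds, bond orders are Wiberg bond orders in the IAO basis.

What lengths and bond orders do C1-C8 and O4-C7 have on the way to the barrier? In the calculation, 26% into the stretch of the path in which the bonds change, the electronic energy at B3LYP-D3(BJ)/def2-SVP in the gas phase stands at 11.3 kcal/mol above the complex of the two partners; C1-C8 is 2.56 Å long (bond order 0.11), O4-C7 is 2.19 Å long (0.19).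

Where does the transition state lie? 53% of the stretch of the path in which the bonds change lies before the transition state. Early or late is judged here by the bond orders: on average the two forming bonds have come 44% of their way at the transition state (early under 40%, late over 60%), which makes it central; the place on the way, in per cent of the stretch, is a second measure. At this saddle point the reacting atoms form a ring of five atoms, and the structure is exo with respect to the formyl group and s-trans.

How high is the transition state? The calculation gives a barrier that comes to 16.8 kcal/mol in electronic energy above the complex of the two partners at B3LYP-D3(BJ)/def2-SVP in the gas phase. Beside it stands a barrier that comes to 18.5 kcal/mol in electronic energy above the complex of the two partners at ωB97M-V/def2-TZVP//B3LYP-D3(BJ)/def2-SVP in the gas phase. The path has a single stage.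

What do C1-C8 and O4-C7 look like at the far side of the barrier? In the computed path, 99% into the stretch of the path in which the bonds change, the electronic energy at B3LYP-D3(BJ)/def2-SVP in the gas phase stands at 5.7 kcal/mol below the complex of the two partners; C1-C8 is 1.68 Å long (bond order 0.87), O4-C7 is 1.49 Å long (0.89). At 99% of that stretch the path is not yet at its end: the energy there lies 5.7 kcal/mol above the minimum at the product end of the path. The step as a whole has a reaction energy of -11.4 kcal/mol in electronic energy between the minima at the two ends of the path at B3LYP-D3(BJ)/def2-SVP in the gas phase. B3LYP-D3(BJ)/def2-SVP puts this step's reaction energy too high: on the same geometries ωB97M-V/def2-TZVP gives -20.6 kcal/mol.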